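`CC[C:1]#[N+:4][CH2-:3].c1ccc([C:5]#[CH:9])nc1>>CC[C:1]1=[N:4][CH2:3][C:5](c2ccccn2)=[CH:9]1`

`CC[C:1]#[N+:4][CH2-:3].CS[C:5]#[CH:9]>>CC[C:1]1=[N:4][CH2:3][C:5](SC)=[CH:9]1`

The two reactions shown share their class: either one, taken from left to right as drawn, is a 1,3-dipolar cycloaddition of a nitrile ylide to an alkyne.

The 2-pyridyl member and the methylthio member share one left-hand molecule, the nitrile ylide: an ethyl group stands on C1, C1 is triple-bonded to N4, and N4 is bonded to the methylene carbon C3. N4 bears a formal positive charge and C3 a formal negative charge. The partner on the left-hand side of each reaction is an alkyne with the triple bond C5-C9, and C9 carries a hydrogen atom. Each right-hand side is a single molecule with a five-membered ring of C1, N4, C3, C5 and C9. Two new bonds stand there in both reactions: C1-C9 forms and C3-C5 forms. No bond is gone entirely. The link between C5 and C9 is a double bond on the right-hand side, as is the link between C1 and N4, and the formal charges are absent. The one group that is changed sits on C5, an atom whose bonds change, on both sides of each reaction. In the 2-pyridyl member it is a pyridine ring, attached through the ring carbon next to its nitrogen; in the methylthio member it is a methyl group, attached through sulfur.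

A reaction energy is, for both members, the difference between the separate, relaxed molecules of the two sides, left-hand side subtracted from right-hand side; reactants and products keep the structures optimised at B3LYP-D3(BJ)/def2-SVP, where their harmonic frequencies are computed as well; the four reaction energies are computed at B3LYP-D3(BJ)/def2-SVP for the gas phase; a difference of 1.0 kcal/mol or less is too close to call; above that, the lower reaction energy is the more negative or less positive one; each free energy is that of ideal gases at 1 atm and 298.15 K; a product that is one molecule has less free motion than the two reactants had, and only the free energy counts that loss of entropy. Taken in electronic energy, the reaction energy is -98.3 kcal/mol in the 2-pyridyl member's case and -97.5 kcal/mol in the methylthio member's, 0.8 kcal/mol from each other: no lower member is named. In free energy, -79.2 kcal/mol is computed as the reaction energy of the 2-pyridyl member, -78.0 kcal/mol as that of the methylthio member: the 2-pyridyl member is lower in reaction energy by 1.2 kcal/mol. The difference, the methylthio member's reaction energy less the 2-pyridyl member's, is itself a reaction energy: that of a formal exchange, the methylthio member's reaction run forwards and the 2-pyridyl member's run backwards. As the kind of energy changes, the 2-pyridyl member's reaction energy shifts by +19.1 kcal/mol, the methylthio member's by +19.5 kcal/mol: the difference goes from +0.8 kcal/mol to +1.2 kcal/mol, a change of 0.4 kcal/mol. In this class, where 330 pairs of 305 reactions are counted, a reaction energy shifts by 19.2 kcal/mol in the median, a difference by 0.4 kcal/mol (sizes only); eight in ten differences change by 0.8 kcal/mol at most; of 193 pairs with a lower member in electronic energy, that member is still the lower in free energy in 169, the other one in none, and the call is too close in 24; the pairs counted for the class include this pair. Looking ahead to the next pair of this class, the difference in electronic energy serves as the estimate in free energy, to within 0.8 kcal/mol eight times out of ten; the lower member stays the lower in 169 of 193 pairs that can be ranked; for a single reaction energy the median shift is 19.2 kcal/mol: at least twice a difference's 0.4 kcal/mol; the 0.8 kcal/mol reflects how the differences scatter, not how accurate the harmonic treatment is. The rule, applied to this pair, misses by 0.4 kcal/mol, within the 0.8 kcal/mol allowed; and a ranking is possible in free energy (the 2-pyridyl member lower) but not in electronic energy.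

How often such an estimate holds was counted on some computed cases of the class; for further cases it may hold less often.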